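Notes to self, bonds before anything else. The reaction as drawn is `COC(=O)c1ccc([CH2:8][C:2](=[O:7])[N-:1][Cl:5])cc1>>COC(=O)c1ccc([CH2:8][N:1]=[C:2]=[O:7])cc1.[Cl-:5]`. C8-N1 forms, C8-C2 breaks and N1-Cl5 breaks. C2-N1 rises to a double bond. As drawn, from left to right, this step is a Hofmann rearrangement of an N-haloamide anion to an isocyanate and a halide ion.

Read the anion atom by atom. N1 carries the negative charge and Cl5, C2 carries O7 and C8, and C8 is the methylene carbon on the benzene ring, whose opposite position holds the methyl ester group. So the methylene group with its ring has to move from C2 over to N1, and Cl5 has to leave N1 as a halide ion. In the product C2 has two neighbours, N1 and O7.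

Questions for this one saddle point: how high is the barrier, and what happens to that height as I go from one kind of energy to the next? What do other levels give on the very same geometries? How much does the continuum medium matter? Where does the step end up in energy?

The level is ωB97M-V/def2-TZVP//B3LYP-D3(BJ)/ma-def2-SVP (with p functions on hydrogen) in a conductor-like polarizable continuum model of water and the energies are given in electronic energy, unless something else is named; a barrier is counted from the reactant at its lowest located minimum; the geometries were optimised in that medium too. On that footing the calculation gives a barrier in electronic energy above the reactant at its lowest located minimum at ωB97M-V/def2-TZVP//B3LYP-D3(BJ)/ma-def2-SVP (with p functions on hydrogen) in a conductor-like polarizable continuum model of water that comes to 22.1 kcal/mol.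

Now the kinds of energy, one at a time, on the same saddle point. With the zero-point term included, I note a barrier in electronic energy with zero-point energy above the reactant at its lowest located minimum at ωB97M-V/def2-TZVP//B3LYP-D3(BJ)/ma-def2-SVP (with p functions on hydrogen) in a conductor-like polarizable continuum model of water that comes to 20.3 kcal/mol.

The enthalpy of activation is the enthalpy of the saddle point minus that of the reactant: the electronic gap with zero-point energy, thermal energy and the pressure-volume term included. For the enthalpy I write down a barrier in enthalpy above the reactant at its lowest located minimum at ωB97M-V/def2-TZVP//B3LYP-D3(BJ)/ma-def2-SVP (with p functions on hydrogen) in a conductor-like polarizable continuum model of water that comes to 20.6 kcal/mol. For free energy I write down a barrier in free energy (harmonic, 1 atm) above the reactant at its lowest located minimum at ωB97M-V/def2-TZVP//B3LYP-D3(BJ)/ma-def2-SVP (with p functions on hydrogen) in a conductor-like polarizable continuum model of water that comes to 19.8 kcal/mol. Switching the standard state gives a barrier in free energy (harmonic, 1 M) above the reactant at its lowest located minimum at ωB97M-V/def2-TZVP//B3LYP-D3(BJ)/ma-def2-SVP (with p functions on hydrogen) in a conductor-like polarizable continuum model of water that comes to 19.8 kcal/mol. Back at the original standard state, the Grimme treatment of the low modes gives a barrier in free energy (low modes after Grimme, 1 atm) above the reactant at its lowest located minimum at ωB97M-V/def2-TZVP//B3LYP-D3(BJ)/ma-def2-SVP (with p functions on hydrogen) in a conductor-like polarizable continuum model of water that comes to 19.8 kcal/mol. With both changes made, the entry is a barrier in free energy (low modes after Grimme, 1 M) above the reactant at its lowest located minimum at ωB97M-V/def2-TZVP//B3LYP-D3(BJ)/ma-def2-SVP (with p functions on hydrogen) in a conductor-like polarizable continuum model of water that comes to 19.8 kcal/mol.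

Next, the same geometries and other levels, to be read side by side. With the saddle point and the minima on both sides kept as optimised at B3LYP-D3(BJ)/ma-def2-SVP (with p functions on hydrogen), the barrier in electronic energy above the reactant at its lowest located minimum in a conductor-like polarizable continuum model of water comes to 14.6 kcal/mol at B3LYP-D3(BJ)/ma-def2-SVP (with p functions on hydrogen), 15.9 kcal/mol at B3LYP-D3(BJ)/def2-TZVP, 20.1 kcal/mol at PBE0-D3(BJ)/def2-TZVP, 21.3 kcal/mol at ωB97X-D/def2-TZVP and 22.1 kcal/mol at ωB97M-V/def2-TZVP.

Last on the list is the medium, with three continuum settings to note. For the opening setting, going from the gas phase to a conductor-like polarizable continuum model of dichloromethane at B3LYP-D3(BJ)/ma-def2-SVP (with p functions on hydrogen), both on the geometries optimised in a conductor-like polarizable continuum model of water, in electronic energy, lowers the barrier, counted from the reactant at its lowest located minimum, by 4.0 kcal/mol. For the second, going from the gas phase to a conductor-like polarizable continuum model of acetonitrile at B3LYP-D3(BJ)/ma-def2-SVP (with p functions on hydrogen), both on the geometries optimised in a conductor-like polarizable continuum model of water, in electronic energy, lowers the barrier, counted from the reactant at its lowest located minimum, by 4.8 kcal/mol. For the third, going from the gas phase to a conductor-like polarizable continuum model of water at B3LYP-D3(BJ)/ma-def2-SVP (with p functions on hydrogen), both on the geometries optimised in a conductor-like polarizable continuum model of water, in electronic energy, lowers the barrier, counted from the reactant at its lowest located minimum, by 4.9 kcal/mol.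

Now to where the step leads. The step has a reaction energy in electronic energy between the minima at the two ends of the path at B3LYP-D3(BJ)/ma-def2-SVP (with p functions on hydrogen) in a conductor-like polarizable continuum model of water that comes to -42.4 kcal/mol. It also has a reaction energy in electronic energy between the minima at the two ends of the path at ωB97M-V/def2-TZVP//B3LYP-D3(BJ)/ma-def2-SVP (with p functions on hydrogen) in a conductor-like polarizable continuum model of water that comes to -35.2 kcal/mol.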